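`[H]/[N:4]=[NH+:8]\[N:1]=[CH:2]\[O-]`

Student: How high is the barrier for moving H2 from C2 to N4 in this small chain, and how close did a forecast from the structures alone come?

Tutor: Begin with what the forecaster could see. It had the two drawn structures, `[H]/[N:4]=[NH+:8]\[N:1]=[CH:2]\[O-]` and `O=[C:2]=[N:1][NH:8][NH2:4]`, the list of bonds that change, and the method to be used. It saw nothing of the calculation's results: no energy, no distance, no bond order.

The drawings themselves say this. In the reactant H2 sits on C2, which also bears the negatively charged oxygen atom. N8 carries the positive formal charge, and N4 is the terminal nitrogen of the chain. In the product there are no formal charges. C2-H2 breaks and N4-H2 forms. The atoms H2, C2, N1, N8 and N4 make up a ring of five atoms at the transition state.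

From this the forecaster reasoned that cancelling the two formal charges should release a good deal of energy. It thought that the hydrogen would travel with its bonding pair, that the oxygen would push in toward C2, and that N4 would take up the hydrogen readily. The forecaster judged that the bent ring of five atoms would keep the barrier from vanishing. It reasoned that the driving force should pull the saddle point toward the reactant side, and that this should also reduce the climb. The forecaster therefore expected an early transition state, with the breaking bond stretched only slightly and the forming bond still long.

Now the calculation. For the geometry it gives a C2-H2 distance of 1.13 Å at the reactant end of the path, and at the saddle point it finds N4-H2 at 1.43 Å and C2-H2 at 1.40 Å at the transition state. The vibration along the path has a single imaginary frequency of 1477i cm-1. A word on terms: by bond order is meant the Wiberg bond order in the IAO basis, by charge the IAO charge, at B3LYP-D3(BJ)/def2-SVP. The calculation gives a bond order of 0.47 for C2-H2 at the transition state and a bond order of 0.43 for N4-H2. According to the calculation, on average the two forming and breaking bonds stand at 46% of their change in bond order, and the path runs in one stage.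

For the energies a convention is needed: unless something else is named, an energy here is an electronic energy at M06-2X/def2-TZVP on geometries from B3LYP-D3(BJ)/def2-SVP in the gas phase, and a barrier is counted from the minimum at the reactant end of the path. The calculation gives a barrier of 33.3 kcal/mol in electronic energy above the minimum at the reactant end of the path at M06-2X/def2-TZVP//B3LYP-D3(BJ)/def2-SVP in the gas phase. For the step from end to end it gives a reaction energy of -16.9 kcal/mol in electronic energy between the minima at the two ends of the path at M06-2X/def2-TZVP//B3LYP-D3(BJ)/def2-SVP in the gas phase.

That leaves the guesses, one by one. On the height of the climb, the blind forecast of 22.0 kcal/mol for the barrier in electronic energy above the minimum at the reactant end of the path at M06-2X/def2-TZVP//B3LYP-D3(BJ)/def2-SVP in the gas phase came out 11.3 kcal/mol too low. On where the saddle point lies, the blind forecast that the transition state would be early does not hold: the saddle point is central. On the forming bond, the blind forecast of 1.40 Å for N4-H2 at the transition state came out 0.03 Å too short, which counts as a hit. On the breaking bond, the forecast of 1.28 Å for C2-H2 came out 0.12 Å too short, which counts as a hit.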